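How high is the barrier of this step, when one saddle point can be quoted as so many numbers?

Let us begin with the groups on the reacting atoms, as drawn in `COc1cccc(/[CH:8]=[CH:2]\[CH2:6][O:7][C:9](C(F)(F)F)=[NH:5])c1>>COc1cccc([C@@H:8]([CH:2]=[CH2:6])[NH:5][C:9](C(F)(F)F)=[O:7])c1`. C8 carries an aryl ring with a methoxy group and is double-bonded to C2. C6 is a methylene end bonded to O7. C9 carries the trifluoromethyl group, is bonded to O7 and is double-bonded to N5. N5-C8 forms and O7-C6 breaks. C9-O7 rises to a double bond, and N5-C9 drops to a single bond. C6-C2 rises to a double bond, and C2-C8 drops to a single bond.

As drawn, from left to right, this step is a [3,3]-sigmatropic rearrangement of an allylic imidate to an amide (the Overman type).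

In the calculation, the reacting atoms form a ring of six atoms at the transition state, a chair.

The forecaster reasoned that the carbon-oxygen bond had to be largely broken before the new carbon-nitrogen bond compensated. It expected the trifluoromethyl group to help the oxygen leave. The aryl group on C8 should stabilise developing positive charge. The cis double bond would push that aryl group into a pseudo-axial position, and its conjugation with the ring should be lost on the way up. For the overall change, the forecaster expected a large gain from forming the amide with its strong carbon-oxygen double bond. It reasoned that the trifluoromethyl group would favour the amide further. The lost conjugation and the shift to a terminal alkene should take part of that gain back.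

Now the numbers, and first their convention: the level is ωB97M-V/def2-TZVP//B3LYP-D3(BJ)/def2-SVP in the gas phase and the energies are given in electronic energy, unless something else is named; a barrier is counted from the reactant at its lowest located minimum.

On that footing the calculation reports a barrier in electronic energy above the reactant at its lowest located minimum at ωB97M-V/def2-TZVP//B3LYP-D3(BJ)/def2-SVP in the gas phase that comes to 39.4 kcal/mol.

The blind forecast of 27.0 kcal/mol for the barrier in electronic energy above the reactant at its lowest located minimum at ωB97M-V/def2-TZVP//B3LYP-D3(BJ)/def2-SVP in the gas phase lies 12.4 kcal/mol under the calculated value.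

Next along the kinds of energy stands a barrier in electronic energy with zero-point energy above the reactant at its lowest located minimum at ωB97M-V/def2-TZVP//B3LYP-D3(BJ)/def2-SVP in the gas phase that comes to 37.5 kcal/mol.

Enthalpy brings a barrier in enthalpy above the reactant at its lowest located minimum at ωB97M-V/def2-TZVP//B3LYP-D3(BJ)/def2-SVP in the gas phase that comes to 37.3 kcal/mol.

The step to free energy yields a barrier in free energy (harmonic, 1 atm) above the reactant at its lowest located minimum at ωB97M-V/def2-TZVP//B3LYP-D3(BJ)/def2-SVP in the gas phase that comes to 38.0 kcal/mol.

A different treatment of the low modes gives a barrier in free energy (low modes after Grimme, 1 atm) above the reactant at its lowest located minimum at ωB97M-V/def2-TZVP//B3LYP-D3(BJ)/def2-SVP in the gas phase that comes to 37.9 kcal/mol.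

The standard state of a free energy for dissolved species is the fixed concentration at which each species is counted.

Taking that state, we have a barrier in free energy (harmonic, 1 M) above the reactant at its lowest located minimum at ωB97M-V/def2-TZVP//B3LYP-D3(BJ)/def2-SVP in the gas phase that comes to 38.0 kcal/mol.

The low modes treated as before then give a barrier in free energy (low modes after Grimme, 1 M) above the reactant at its lowest located minimum at ωB97M-V/def2-TZVP//B3LYP-D3(BJ)/def2-SVP in the gas phase that comes to 37.9 kcal/mol.

The count can also start elsewhere, since the minimum at the reactant end of the path is a starting point of its own.

Counted from there, the calculation has a barrier in electronic energy above the minimum at the reactant end of the path at ωB97M-V/def2-TZVP//B3LYP-D3(BJ)/def2-SVP in the gas phase that comes to 29.2 kcal/mol.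

Where does the step lead?

The path closes with a reaction energy of -24.2 kcal/mol in electronic energy between the minima at the two ends of the path at ωB97M-V/def2-TZVP//B3LYP-D3(BJ)/def2-SVP in the gas phase.

The same path shows a reaction energy of -25.4 kcal/mol in electronic energy between the minima at the two ends of the path at B3LYP-D3(BJ)/def2-SVP in the gas phase.

The relaxed molecules show a reaction energy of -14.3 kcal/mol in electronic energy between the separate, relaxed molecules of the two sides at ωB97M-V/def2-TZVP//B3LYP-D3(BJ)/def2-SVP in the gas phase.

The blind forecast of -17.0 kcal/mol for the reaction energy in electronic energy between the separate, relaxed molecules of the two sides at ωB97M-V/def2-TZVP//B3LYP-D3(BJ)/def2-SVP in the gas phase lies 2.7 kcal/mol under the calculated value.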